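Question: how high is the barrier, how long are the two forming bonds at the saddle point, and how far along does the transition state lie when `[CH2:2]=[CH:1][C:5](=[CH2:3])Br` adds to `O=C1[CH:9]=[CH:8]CO1` to give `O=C1OC[C@H]2CC(Br)=CC[C@@H]12`?

The forecaster could see the drawn structures, the list of bonds that change, the level of theory and the medium; it had no energy, no length and no bond order from the calculation. What anyone can read off the drawing is this. Partner A is `[CH2:2]=[CH:1][C:5](=[CH2:3])Br`, which bears C1, C2, C3 and C5, and partner B is `O=C1[CH:9]=[CH:8]CO1`, which bears C8 and C9. The labelled reaction is `Br[C:5]([CH:1]=[CH2:2])=[CH2:3].O=C1OC[CH:8]=[CH:9]1>>O=C1OC[C@H:8]2[CH2:3][C:5](Br)=[CH:1][CH2:2][C@@H:9]12`. In partner A the bromine stands on C5, and the four carbons run C2, C1, C5, C3. In partner B the ring has five atoms, C9 is joined to the carbonyl carbon and C8 to the ring methylene group. C2-C9 forms and C3-C8 forms. C1-C5 rises to a double bond. C2-C1 drops to a single bond, C5-C3 drops to a single bond, and C9-C8 drops to a single bond. The reacting atoms close a ring of six atoms at the transition state, and the path treated is the endo one.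

The forecaster reasoned that the carbonyl group makes C8 the more electrophilic carbon of partner B. It reasoned further that C3 draws some electron density from the lone pair of the bromine by way of C5. The forecaster therefore expected C3-C8 to be somewhat shorter at the saddle point than C2-C9. The forecaster thought that the difference would stay small, since it judged neither partner to carry a strongly polarising group. For the barrier, the forecaster assumed a value typical of a simple diene meeting a cyclic unsaturated lactone in the gas phase. To the forecaster, cycloadditions of this kind lie between early and central, and the forecaster judged this one to be central.

Now the computed geometry, one bond at a time. The optimised saddle point has a C2-C9 distance of 2.33 Å at the transition state. For this contact, the forecast of 2.30 Å for C2-C9 is 0.03 Å shorter than the calculated value and counts as a hit. The other new bond appears with a C3-C8 distance of 2.18 Å. The forecast of 2.20 Å for C3-C8 is 0.02 Å longer than the calculated value and counts as a hit. Set side by side, C3-C8 at the transition state, 2.18 Å, is shorter than C2-C9, 2.33 Å.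

The height of the saddle point comes next, and it needs a convention: barriers are counted from the separated molecules; unless something else is named they are given in free energy (harmonic, 1 atm), in the gas phase, at ωB97M-V/def2-TZVP//B3LYP-D3(BJ)/def2-SVP. With the geometry kept and the functional varied, the barrier in free energy (harmonic, 1 atm) above the separated molecules in the gas phase, always with the saddle point and the minima on both sides as optimised at B3LYP-D3(BJ)/def2-SVP, comes to 27.6 kcal/mol at B3LYP-D3(BJ)/def2-SVP, 30.5 kcal/mol at M06-2X/6-31G(d), 34.2 kcal/mol at M06-2X/def2-TZVP, 35.7 kcal/mol at ωB97X-D/def2-TZVP and 34.8 kcal/mol at ωB97M-V/def2-TZVP. Against the final entry of that series, the blind forecast of 27.5 kcal/mol for the barrier in free energy (harmonic, 1 atm) above the separated molecules at ωB97M-V/def2-TZVP//B3LYP-D3(BJ)/def2-SVP in the gas phase lies 7.3 kcal/mol under the calculated value. The electronic part of the climb can be split between the two molecules: the electronic distortion energy of partner B at B3LYP-D3(BJ)/def2-SVP in the gas phase, 10.4 kcal/mol, is smaller than that of partner A, 19.3 kcal/mol. Set against these costs is an electronic interaction energy of -17.3 kcal/mol between the two distorted partners at the transition state at B3LYP-D3(BJ)/def2-SVP in the gas phase. The ring closure itself comes with a reaction energy of -24.2 kcal/mol in free energy (harmonic, 1 atm) between the separate, relaxed molecules of the two sides at ωB97M-V/def2-TZVP//B3LYP-D3(BJ)/def2-SVP in the gas phase.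

What remains is the place of the transition state along the path. A word on the measure used: bond orders are Wiberg bond orders in the IAO basis, at B3LYP-D3(BJ)/def2-SVP. In the calculation, along the path the bonds change in one stage. By that measure, C2-C9 stands at 30% of its change in bond order at the transition state, and C3-C8 stands at 40% of its change in bond order. Over both bonds, the two forming bonds have made 35% of their change in bond order on average. As to the position, the blind forecast that the transition state would be central does not hold: this is an early transition state.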